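Bonds first, as they change in this step: `O=C(CCCCC[C:6](c1ncco1)=[O:1])Nc1ccc(Cl)cc1.[RuH2:3]<-1<-2(<-[P](C)(C)CC[NH:4]1CC[P]2(C)C)<-[C-]#[O+]>>O=C(CCCCC[C@H:6](c1ncco1)[O-:1])Nc1ccc(Cl)cc1.[RuH+:3]<-1<-2(<-[C-]#[O+])<-[P](C)(C)CC[NH:4]1CC[P]2(C)C`
As the drawing has it, C6-H3 forms, and Ru3-H3 breaks. In kind, the step is a hydride transfer from ruthenium to a carbonyl carbon, which gives an ion pair. C6 is the ketone carbon, bonded to O1, to an aromatic ring holding oxygen and nitrogen, and to a chain ending in a chloroanilide amide. Ru3 carries a second hydride besides H3, and N4 of the pincer carries H4. The ligands of Ru3 at the start include carbon monoxide and an amine pincer with two dimethylphosphino arms. Behind the energies and geometries stands OrbMol v2, a neural network potential. Arrows in the drawing mark ligands that give both electrons of the bond. At the start the two molecules make up a single complex.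

The forecaster was given the drawing, the kind of step, the method and a note on the starting form, but no number. The forecaster reasoned that the hydrides on Ru3, if opposite each other, would each weaken the other's bond and leave H3 strongly hydridic, while the phosphino arms and the amine kept the metal a good donor despite the carbon monoxide. It judged C6 activated by the electron-poor ring beside it, which could also stabilise the developing alkoxide, and it gave the remote amide chain only a weak inductive role, though the amide hydrogen could fold back and help with the charge on O1. It expected H4 to hold O1 throughout, pre-organising the ketone and lowering the cost of charge separation, with a modest barrier that was not tiny, as separating charge in the gas phase costs energy. It pictured the end as a tight ion pair, a cationic metal with an open site held to the alkoxide, and reasoned that the lost strain between the hydrides and the stabilised alkoxide offset much of the separation cost, leaving the step slightly uphill. From a low barrier and a nearly thermoneutral step it concluded that the saddle point sat somewhat early to central, with C6-H3 still long and Ru3-H3 only modestly stretched.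

OrbMol v2 aims to copy ωB97M-V/def2-TZVPD, and a small network trained at that level on like steps corrected its electronic energies. Zero-point energy is missing from the electronic energies, while a hydrogen moves in this step. Values are gas-phase electronic energy, counted from the starting minimum. The calculation puts the step at a saddle point 8.1 kcal/mol above the start. The barrier starts from a single arrangement and conformer of the partners, and a lower one may exist. On the barrier the forecaster said 10.0 kcal/mol, which is 1.9 kcal/mol too high. The step ends 1.3 kcal/mol above its start. The guess for the end minus the start, 3.0 kcal/mol, was 1.7 kcal/mol too high. That leaves 6.8 kcal/mol for the reverse step.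

Now the geometry. C6-H3 is 1.58 Å in the transition structure. The guess of 1.65 Å for C6-H3 at the saddle proved 0.07 Å too long. Ru3-H3 reads 1.75 Å in the transition state. The guess for Ru3-H3 in the transition state, 1.80 Å, came out 0.05 Å too long. At the saddle point the angle Ru3-H3-C6 comes to 148°, and O1-C6 stands at 1.25 Å at the saddle point. At the saddle point O1···H4 reads 1.85 Å. N4-H4 stands at 1.03 Å at the saddle, and at the transition state the angle N4-H4-O1 comes to 146°. At the transition state Ru3-N4 reads 2.19 Å. H4 stays on N4, and at the end it holds O1 in an ion pair, and its own move was not followed. The drawing leaves it out, but at the end H3 is still held by Ru3 as well. No bond lengths are given for the start and the end, as too few were checked.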